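Notes to self on this shift. Start from the drawing: `C=[C:3](C#N)[C:1](=[C:7](O)O)[NH2:5]`. C1 carries the amino nitrogen N5, is doubly bonded to C7, and is singly bonded to C3. C7 carries two hydroxyl groups. C3 is the inner carbon of a vinyl unit and also bears the cyano group. The product is `C=[C:3](C#N)[C:7](O)(O)[C-:1]=[NH2+:5]`. There C3 sits on C7, which now has four single bonds, and C1 is drawn with a negative formal charge next to a positively charged N5.

Bond bookkeeping from the drawings: C7-C3 forms and C1-C3 breaks. C7-C1 drops to a single bond, and C1-N5 rises to a double bond. C1, C3 and C7 make up a ring of three atoms at the transition state, so this is a migration of C3 from one end of the old double bond to the other.

What would one expect from the structures alone? The forecaster reasoned that the lone pair on N5 pushes the migrating group off C1. It thought that C7, with its two hydroxyl groups, offers only a weak pull as a terminus. The forecaster pictured C3 bridging C1 and C7 in a three-centre arrangement, so one continuous stage was expected. The forecaster argued that a charge-separated product with nothing to pay for it should make the step strongly uphill, and that such a step should have a late transition state. It reasoned that C3 needs the bridging contact to avoid a free carbanion, so the new bond to C7 should develop ahead of the release from C1. A high barrier was expected.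

Conventions before any number: barriers are counted from the minimum at the reactant end of the path; unless something else is named they are given in electronic energy, in the gas phase, at B3LYP-D3(BJ)/def2-SVP. Also, bond orders are Wiberg bond orders in the IAO basis.

Now walk the path from the reactant end. The thing to watch is the distance from C3 to each of its two partners. According to the calculation, at 26% of the stretch of the path in which the bonds change the electronic energy at B3LYP-D3(BJ)/def2-SVP in the gas phase is 48.9 kcal/mol above the minimum at the reactant end of the path, with C7-C3 at 2.22 Å (bond order 0.07), C1-C3 at 1.50 Å (1.01).

Next, look at the same two contacts close to the product end of the stretch. There the calculation gives that at 99% of that stretch the energy is 53.8 kcal/mol, with C7-C3 at 1.58 Å (bond order 0.86), C1-C3 at 2.23 Å (0.07).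

Where does the top lie between these points? The calculation says that the transition state comes at 68% of the stretch of the path in which the bonds change. On the position: the blind forecast that the transition state would be late does not hold: judged by how far the bond changes have come, the transition state is central.

Do the two bonds to C3 change one by one? For the new bond, C7-C3 is half changed at 67% of the stretch of the path in which the bonds change, and for the old one, C1-C3 is half changed at 66% of that stretch. On the sequence: the blind forecast that C7-C3 would change before C1-C3 along the path does not hold: along the path C1-C3 and C7-C3 change together. On the shape of the path: the forecast that the path would run in one stage holds: the path has a single stage.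

How high is the climb? The calculation gives a barrier of 72.2 kcal/mol in electronic energy above the minimum at the reactant end of the path at B3LYP-D3(BJ)/def2-SVP in the gas phase. A single point on the same geometry gives a barrier of 69.4 kcal/mol in electronic energy above the minimum at the reactant end of the path at ωB97M-V/def2-TZVP//B3LYP-D3(BJ)/def2-SVP in the gas phase. On the height: the blind forecast of 45.0 kcal/mol for the barrier in electronic energy above the minimum at the reactant end of the path at B3LYP-D3(BJ)/def2-SVP in the gas phase was 27.2 kcal/mol too low.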